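In the step `N[CH:6]=[CH2:2].C[C:1](O)([OH:7])[C:3](N)=O>>C[C:1](O)=[O:7].N[C:3](=O)[CH:6](N)[CH3:2]`, an amino group stands on C6 of the alkene, whose other end, C2, is an unsubstituted methylene carbon, while the oxygen O7 with its hydrogen H7 stands on C1, next to the methyl group, a second hydroxyl group and the amide carbon C3. By its class are meant the steps of two public data sets, computed anew, that share its pattern of bonds formed, broken and changed in order between the same elements. One molecule is aminoethene, an alkene with three hydrogens in all on its two carbons: C6 holds one of them beside the amino group, and C2 holds two. The other is a primary amide of a three-carbon acid whose central carbon, C1, holds two hydroxyl groups; the chain ends in a methyl group on one side and on the other in the amide carbon C3, which bears the nitrogen and the carbonyl oxygen. Every species is drawn neutral. Two groups pass from the diol to the alkene: the hydrogen H7 and the amide group with its carbon C3. Two bonds form, C2-H7 and C6-C3, and two break, H7-O7 and C3-C1. In the same step C1-O7 rises to a double bond and C6-C2 drops to a single bond. At the saddle point the reacting atoms C2, C6, C3, C1, O7 and H7 form a ring of six atoms. The amino group, the methyl group, the second hydroxyl group and the amide's nitrogen and carbonyl oxygen stand outside these changes. The products are acetic acid, in which C1 bears a new carbonyl oxygen, O7, beside its methyl and hydroxyl groups, and the amide of alanine, in which C6 now bears the amide carbon C3 beside its amino group and hydrogen, and C2 has become a methyl carbon through the former H7. Both barriers are electronic energies in the gas phase, counted from the separated molecules, on geometries from B3LYP-D3(BJ)/def2-SVP. -7.7 kcal/mol: by so much this step's barrier moves from B3LYP/def2-SVP, 41.7 kcal/mol, to B3LYP-D3(BJ)/def2-SVP, 34.0 kcal/mol. Eight of ten of the 68 steps of its class computed alike show a move between -8.1 kcal/mol and -5.6 kcal/mol, with a median of -6.6 kcal/mol: this step lies inside that span. For a next step of this class computed alike: add the class's median to the barrier at B3LYP/def2-SVP and allow for 1.5 kcal/mol: in eight of ten or more of these steps the sum lay that near the barrier at B3LYP-D3(BJ)/def2-SVP. For this step the sum is 35.1 kcal/mol and the barrier at B3LYP-D3(BJ)/def2-SVP 34.0 kcal/mol: 1.1 kcal/mol apart, within the allowance; taken as it is, the barrier at B3LYP/def2-SVP misses that at B3LYP-D3(BJ)/def2-SVP by 7.7 kcal/mol; this step is itself among the 68 steps counted.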